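Keep the reaction in front of you as drawn: `CC(=O)/[CH:7]=[CH:5]/[O:6][CH2:4]/[CH:8]=[CH:3]/C>>CC(=O)[C@H:7]([C@H:3](C)[CH:8]=[CH2:4])[CH:5]=[O:6]`. What sits on the reacting atoms? Start at the left of the reactant, where an acetyl group hangs on C7. C7 is joined by a double bond to C5, and C5 carries one hydrogen and O6. O6 is the one oxygen of the chain, an ether oxygen, and its other neighbour is C4, a methylene carbon. From C4 you go on to C8, and C8 is joined by a double bond to C3, which carries a methyl group. So you have two carbon-carbon double bonds, one on each side of O6, and C4 is the saturated link on one of those sides.

Now, what do you find in the product? C7 still carries the acetyl group, and it now carries a formyl group as well: that is C5, with O6 as its carbonyl oxygen. C3 keeps its methyl group and now bears a vinyl group, made of C8 and the terminal methylene carbon C4. C7 and C3 are joined, and each of them has four different groups around it.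

Count what has to happen. C7-C3 forms and O6-C4 breaks, so one bond forms and one breaks, and the double bonds of the reactant stand in new places along the chain. All of this belongs to the same step. Neither the reactant nor the product has a ring as drawn. And at the top of the path? C7 and C3 are the two ends of the chain C7, C5, O6, C4, C8, C3. At the saddle point these reacting atoms form a ring of six atoms, and the calculation finds a boat, with the carbonyl of the acetyl group s-cis to the reacting C7-C5 double bond. How high does the barrier stand?

No structure was relaxed in a solvent: each number there rests on single points at the gas-phase geometries and is set against the gas phase; energies are electronic, at B3LYP-D3(BJ)/def2-SVP, the barrier counted from the minimum at the reactant end of the path; 0.5 kcal/mol or less counts as about the same. The calculation finds a barrier of 29.9 kcal/mol in the gas phase for this step. For acetonitrile, the conductor-like model lowers the barrier by 1.8 kcal/mol; SMD lowers it by 1.3 kcal/mol. For toluene, the conductor-like model lowers the barrier by 1.0 kcal/mol; SMD lowers it by 0.3 kcal/mol: the second counts as about the same as in the gas phase. Acetonitrile leaves the barrier 0.8 kcal/mol below where toluene leaves it, both in the conductor-like model. By charge is meant the IAO charge. The labelled atoms are the six chain atoms C7, C5, O6, C4, C8 and C3 of the reactant as drawn: at them C7-C3 forms, O6-C4 breaks, C5-O6 and C4-C8 rise to double bonds, and C7-C5 and C8-C3 drop to single bonds. At the transition state the labelled atoms bear 0.14 e more charge, signs aside, than at the reactant end of the path. Take 100 steps computed alike whose labelled atoms bear over 0.10 e more charge, signs aside, at the transition state: acetonitrile in the conductor-like model lowers the barrier in 64 of them, leaves it about the same in 20 and raises it in 16; this step is among the 64 with the lower barrier; in SMD acetonitrile lowers this step's barrier.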